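Start with the bonds that have to be made, and read them off the reaction as drawn: `F/[CH:3]=[CH:2]/[CH:7]=[CH2:4].O=C[C:9](Cl)=[CH2:8]>>O=C[C@:9]1(Cl)[CH2:4][CH:7]=[CH:2][C@@H:3](F)[CH2:8]1`. Two bonds form, C4-C9 and C3-C8. Now look at what else changes in the drawing. C4-C7 drops to a single bond, C2-C3 drops to a single bond, and C9-C8 drops to a single bond, while C7-C2 rises to a double bond. The fluorine stays on C3, and the chlorine and the formyl group stay on C9. Count round the product and you find a ring of six atoms: C9, C4, C7, C2, C3 and C8. As drawn, from left to right, this step is a Diels-Alder reaction. The saddle point we are looking at is exo, with the formyl group s-cis to the reacting C9-C8 double bond. So what do you want to know about it? How high is the barrier, and is that one number or several? What happens to it as you go from one kind of energy to the next?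

We need a convention before any number. Unless something else is named, an energy here is an electronic energy at ωB97M-V/def2-TZVP on geometries from B3LYP-D3(BJ)/def2-SVP in the gas phase and a barrier is counted from the separated molecules. On that convention, the step has a 16.9 kcal/mol barrier at ωB97M-V/def2-TZVP//B3LYP-D3(BJ)/def2-SVP in the gas phase, in electronic energy, above the separated molecules.

Now walk through the kinds of energy with me. Zero-point energy is the vibrational energy that every molecule keeps even in its lowest state. What does it do here? The barrier, counted from the separated molecules, rises by 1.7 kcal/mol when electronic energy with zero-point energy takes the place of electronic energy at B3LYP-D3(BJ)/def2-SVP in the gas phase. Quoted in full, the step has an 18.6 kcal/mol barrier at ωB97M-V/def2-TZVP//B3LYP-D3(BJ)/def2-SVP in the gas phase, in electronic energy with zero-point energy, above the separated molecules.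

What changes with the next kind along? The barrier, counted from the separated molecules, moves by 0.9 kcal/mol when enthalpy takes the place of electronic energy at B3LYP-D3(BJ)/def2-SVP in the gas phase: the two values count as about the same. Quoted in full, the step has a 17.8 kcal/mol barrier at ωB97M-V/def2-TZVP//B3LYP-D3(BJ)/def2-SVP in the gas phase, in enthalpy, above the separated molecules.

How far does the barrier move with the kind after that? The barrier, counted from the separated molecules, rises by 14.8 kcal/mol when free energy (harmonic, 1 atm) takes the place of electronic energy at B3LYP-D3(BJ)/def2-SVP in the gas phase. The step then has a 31.7 kcal/mol barrier at ωB97M-V/def2-TZVP//B3LYP-D3(BJ)/def2-SVP in the gas phase, in free energy (harmonic, 1 atm), above the separated molecules.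

What about the low modes? The barrier, counted from the separated molecules, rises by 15.3 kcal/mol when free energy (low modes after Grimme, 1 atm) takes the place of electronic energy at B3LYP-D3(BJ)/def2-SVP in the gas phase. Written as a barrier, that is a 32.2 kcal/mol barrier at ωB97M-V/def2-TZVP//B3LYP-D3(BJ)/def2-SVP in the gas phase, in free energy (low modes after Grimme, 1 atm), above the separated molecules.

The standard state comes at the end of the list. With harmonic modes, the barrier, counted from the separated molecules, rises by 12.9 kcal/mol when free energy (harmonic, 1 M) takes the place of electronic energy at B3LYP-D3(BJ)/def2-SVP in the gas phase. The step then has a 29.8 kcal/mol barrier at ωB97M-V/def2-TZVP//B3LYP-D3(BJ)/def2-SVP in the gas phase, in free energy (harmonic, 1 M), above the separated molecules. With the low modes treated, the barrier, counted from the separated molecules, rises by 13.4 kcal/mol when free energy (low modes after Grimme, 1 M) takes the place of electronic energy at B3LYP-D3(BJ)/def2-SVP in the gas phase. The step then has a 30.3 kcal/mol barrier at ωB97M-V/def2-TZVP//B3LYP-D3(BJ)/def2-SVP in the gas phase, in free energy (low modes after Grimme, 1 M), above the separated molecules.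

And where does the step lead? The path closes with a reaction energy of -41.7 kcal/mol at ωB97M-V/def2-TZVP//B3LYP-D3(BJ)/def2-SVP in the gas phase, in electronic energy, between the minima at the two ends of the path. It also shows a reaction energy of -37.1 kcal/mol at B3LYP-D3(BJ)/def2-SVP in the gas phase, in electronic energy, between the minima at the two ends of the path.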